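`CCOC(=O)[C@H:8]1[CH:2]=[N:3][CH2:6]1>>CCOC(=O)/[CH:8]=[CH:2]\[N:3]=[CH2:6]`

`C[Si](C)(C)[C@@H:8]1[CH:2]=[N:3][CH2:6]1>>C[Si](C)(C)/[CH:8]=[CH:2]\[N:3]=[CH2:6]`

The two reactions drawn here belong to one class: read from left to right, each is a four-electron ring opening of a 1-azetine.

A single group separates the two structures: C8 bears an ethoxycarbonyl group in the ethoxycarbonyl member and a trimethylsilyl group in the trimethylsilyl member. Each reactant is a four-membered ring of three carbons and one nitrogen, with one carbon-nitrogen double bond. Around the ring, C8 is bonded to C2, C2 carries the double bond to N3, N3 is bonded to the methylene carbon C6, and C6 is bonded back to C8. In both members C8-C6 breaks and the ring opens; no new bond joins atoms that were apart. C8-C2 rises to a double bond, N3-C6 rises to a double bond, and C2-N3 drops to a single bond. The changed group therefore stands on a reacting atom, one end of the breaking bond. Each product is an open chain ending in a methylene group at C6 and in the changed group at C8, with N3 and that group drawn cis across the C8-C2 double bond.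

Each structure is optimised at B3LYP-D3(BJ)/def2-SVP, and the harmonic frequencies are computed on it at the same level; gaps of 1.0 kcal/mol or less are left uncalled; the two barriers have the same kind of zero: the reactant at its lowest located minimum; the level B3LYP-D3(BJ)/def2-SVP and the gas phase apply to every barrier here; for the free energies every molecule counts as an ideal gas at 1 atm and 298.15 K.

In electronic energy one finds a barrier of 31.6 kcal/mol for the ethoxycarbonyl member and of 30.4 kcal/mol for the trimethylsilyl member: the trimethylsilyl member has the lower barrier, by 1.2 kcal/mol.

For the ethoxycarbonyl member the barrier in free energy is 30.8 kcal/mol, for the trimethylsilyl member it is 29.4 kcal/mol; the gap is 1.4 kcal/mol, and the lower barrier is the trimethylsilyl member's.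

Between electronic energy and free energy the two barriers move by -0.8 kcal/mol (the ethoxycarbonyl member) and -1.0 kcal/mol (the trimethylsilyl member): the gap (the trimethylsilyl member's barrier less the ethoxycarbonyl member's) goes from -1.2 kcal/mol to -1.4 kcal/mol and so moves by 0.2 kcal/mol.

For the 399 pairs counted in this class, which 336 reactions make up, the sizes of the moves have these medians: 1.6 kcal/mol for a barrier, 0.3 kcal/mol for a gap; for eight of ten gaps the move is 0.7 kcal/mol or less; where the gap is called in electronic energy, in 266 pairs, the order holds in free energy in 251, turns in none and is too close to call in 15; the count takes in this pair too.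

If a further pair of this class is in question, the gap in free energy is usually found within 0.7 kcal/mol of the gap in electronic energy; a single barrier is another matter: its median move, 1.6 kcal/mol, is at least twice the gap's, 0.3 kcal/mol; these numbers leave aside how near the harmonic treatment comes to the truth.

This pair's gap moves by 0.2 kcal/mol, within the allowance of 0.7 kcal/mol; the order of the two holds, with the trimethylsilyl member the lower in electronic energy as in free energy.

How often such an estimate holds was counted on some computed cases of the class; for further cases it may hold less often.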